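I start with what is drawn. The diene is `CO[C:7]1=[CH:8][CH:1]=[CH:4]C1`, a five-membered carbon ring. Its four reacting carbons run C7, C8, C1, C4. C7 carries a methoxy group. C4 carries a hydrogen, and a ring methylene joins C4 back to C7. The partner is `C[N:5]=[O:9]`, with a methyl group on N5 and nothing else on O9.

Next, the bonds. C7-N5 forms. C4-O9 forms. C8-C1 rises to a double bond. C7-C8 drops to a single bond, C1-C4 drops to a single bond, and N5-O9 drops to a single bond. The product is `CO[C@:7]12[CH:8]=[CH:1][C@H:4](C1)[O:9][N:5]2C`, a bridged bicycle. In it C7 bears the methoxy oxygen and N5 side by side. The reacting atoms form a ring of six atoms at the transition state, and the approach is endo.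

How high should the climb be? The forecaster reasoned that the ring already locks the two diene ends close to each other, so that reaching the saddle point should cost little reorganising. It thought that the methoxy group pushes electron density into the diene and that this should suit a reactive nitroso partner. The forecaster argued that a carbon bearing both oxygen and nitrogen should be stabilised by lone-pair delocalisation. A low barrier was expected from all this. For the reaction energy the forecaster reasoned that a weak pi bond of the nitroso group and one carbon pi bond are traded for two sigma bonds, and it expected a strongly downhill result.

Now I need a convention before any energy: the level is ωB97M-V/def2-TZVP//B3LYP-D3(BJ)/def2-SVP in the gas phase and the energies are given in electronic energy, unless something else is named; a barrier is counted from the separated molecules. With that fixed, the saddle point stands as a 10.9 kcal/mol barrier in electronic energy above the separated molecules at ωB97M-V/def2-TZVP//B3LYP-D3(BJ)/def2-SVP in the gas phase. On the climb, the blind forecast of 9.5 kcal/mol for the barrier in electronic energy above the separated molecules at ωB97M-V/def2-TZVP//B3LYP-D3(BJ)/def2-SVP in the gas phase was 1.4 kcal/mol too low, which counts as a hit. The product side enters as a reaction energy in electronic energy between the separate, relaxed molecules of the two sides at ωB97M-V/def2-TZVP//B3LYP-D3(BJ)/def2-SVP in the gas phase that comes to -18.8 kcal/mol. The blind forecast of -29.0 kcal/mol for the reaction energy in electronic energy between the separate, relaxed molecules of the two sides at ωB97M-V/def2-TZVP//B3LYP-D3(BJ)/def2-SVP in the gas phase was 10.2 kcal/mol too low.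

I move the zero. The two partners can meet in a complex, and from it I find a 12.6 kcal/mol barrier in electronic energy above the complex of the two partners at ωB97M-V/def2-TZVP//B3LYP-D3(BJ)/def2-SVP in the gas phase.

I change the level and keep the geometries. Side by side, keeping the structures of the saddle point and of the minima on both sides as B3LYP-D3(BJ)/def2-SVP gave them, the barrier in electronic energy above the separated molecules in the gas phase is 2.0 kcal/mol at B3LYP-D3(BJ)/def2-SVP, 2.2 kcal/mol at B3LYP-D3(BJ)/6-31G(d), 6.7 kcal/mol at B3LYP-D3(BJ)/def2-TZVP, 0.5 kcal/mol at PBE0-D3(BJ)/def2-SVP and 10.9 kcal/mol at ωB97M-V/def2-TZVP. Against the geometry's own level, in electronic energy in the gas phase, the change from B3LYP-D3(BJ)/def2-SVP to B3LYP-D3(BJ)/def2-TZVP//B3LYP-D3(BJ)/def2-SVP raises the barrier, counted from the separated molecules, by 4.7 kcal/mol. With the other functional, in electronic energy in the gas phase, the change from B3LYP-D3(BJ)/def2-SVP to PBE0-D3(BJ)/def2-SVP//B3LYP-D3(BJ)/def2-SVP lowers the barrier, counted from the separated molecules, by 1.5 kcal/mol.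

The medium comes at the end. For the polar solvent, going from the gas phase to the SMD (solvation model based on density) continuum model of acetonitrile at B3LYP-D3(BJ)/def2-SVP, in electronic energy, raises the barrier, counted from the separated molecules, by 1.4 kcal/mol. For the other solvent, going from the gas phase to the SMD (solvation model based on density) continuum model of toluene at B3LYP-D3(BJ)/def2-SVP, in electronic energy, moves the barrier, counted from the separated molecules, by 0.8 kcal/mol, which counts as about the same.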